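Start with the groups that sit on and next to the reacting atoms, and keep the reaction in front of you as you do: `FC(F)(F)[C:6]1=[C:4](C(F)(F)F)[C@:8]2(c3ccncc3)O[C@H:7]1[CH:9]=[CH:2]2>>FC(F)(F)[c:6]1[c:4](C(F)(F)F)[c:8](-c2ccncc2)o[cH:7]1.[CH:2]#[CH:9]`. As drawn, from left to right, this step is a retro-Diels-Alder loss of an alkyne from a 7-oxanorbornadiene to a furan. What do you see at the two bridgeheads of the reactant? C8 carries a pyridine ring, attached through the ring carbon opposite the nitrogen, and C7 carries one hydrogen. Each of these two atoms is also bonded to the bridging oxygen. Next to C8 stands C4, next to C7 stands C6, and each of these bears a trifluoromethyl group; a double bond joins C4 and C6. In the other carbon bridge, C2 is bonded to C8 and C9 is bonded to C7. Each bears one hydrogen, and a double bond joins them. How many rings do you count? Three rings share the two bridgeheads: a six-membered carbon ring and two five-membered rings, each of which contains the oxygen. Which bonds have to change? Two bonds break: C8-C2 and C7-C9. These are the two single bonds that tie the carbon pair C2 and C9 to the bridgeheads. C8-C4 rises to a double bond, and so does C6-C7. C4-C6 drops to a single bond. C9-C2 rises to a triple bond. And what is new in the products? You now have a furan, a five-membered ring of four carbons and the oxygen, with the pyridine ring on C8, a trifluoromethyl group on each of C4 and C6, and a hydrogen on C7. Beside it stands acetylene, with one hydrogen on each of C2 and C9. Barriers from the reactant at its lowest located minimum, in electronic energy, in the gas phase, on geometries optimised at B3LYP-D3(BJ)/def2-SVP. At B3LYP-D3(BJ)/def2-SVP this step's barrier is 34.0 kcal/mol, at B3LYP-D3(BJ)/def2-TZVP 32.8 kcal/mol: a move by -1.2 kcal/mol. Of its class 153 steps are computed alike: for them that move has a median of -1.6 kcal/mol, and eight of ten lie between -2.4 kcal/mol and -1.2 kcal/mol: this step lies at the upper edge of that span. What to allow for on a next step of this class computed alike: 0.8 kcal/mol around the barrier at B3LYP-D3(BJ)/def2-SVP with the class's median added, as in eight of ten or more of these steps. Held against this step: the sum, 32.4 kcal/mol, lies 0.4 kcal/mol from the barrier at B3LYP-D3(BJ)/def2-TZVP, 32.8 kcal/mol: inside the allowance.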